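How high is the barrier in this molecule? That is your question, and before any energy we read the drawing together.

`[C@H:6]1([CH2:3][CH:1](C)C)[N:5]([CH2:8]Cn2[c:4]1nc(c2)-c1ccccc1)[C:2](=[O:10])[CH:7]([CH3:9])C`

The step is a turn about the bond from carbon to nitrogen of a tertiary amide. The carbonyl carbon C2 carries O10 and an isopropyl group, attached through C7, with C9 as one of its two methyl groups. The nitrogen N5 belongs to a six-membered ring fused to an imidazole, and that imidazole bears a phenyl group. N5 has two ring neighbours. C8 is a methylene carbon. C6 is a ring carbon bonded to C4 of the imidazole, and it carries an isobutyl group, attached through C3, with C1 as the branching carbon. The neural network potential OrbMol v2 provided the energies and coordinates.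

Start and end share one drawing, and only their shapes in space tell them apart. The drawing leaves several things open. Which neighbour of N5 faces O10 at each end of the motion? How do the two neighbours pass the carbonyl oxygen on the way? What happens to the C2-N5 and C2-O10 bonds during the turn? Does N5 keep its shape? Do the isopropyl and isobutyl groups stay still meanwhile?

Take the neighbours of N5 first. At the start C6 stands on the side of O10, and at the end C8 does. At the start the torsion O10-C2-N5-C6 is about 0°, at the saddle point -66°, at the end about -155°. At the transition state the torsion O10-C2-N5-C8 comes to 61°; it is about 175° at the start and about -10° at the end. At the transition state both groups on N5 lean toward O10, one on each face of the carbonyl plane.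

Now the bonds. At the transition state C2-N5 reads 1.45 Å; it is 1.37 Å at the start and 1.38 Å at the end. C2-O10 goes from 1.22 Å at the start to 1.20 Å at the saddle point and to 1.22 Å at the end.

Next comes the nitrogen. The sum of the three bond angles at N5 moves from 360° through about 335° in the transition state to 353°. Only one of the two paths over the top was calculated.

The side groups take part as well. A turn about C2-C7 comes with the motion, and at the saddle point the torsion N5-C2-C7-C9 comes to -62°; it is about -155° at the start and about 45° at the end. A turn about C3-C6 comes with the motion, and the torsion angle C1-C3-C6-C4 runs from about -175° at the start to -114° in the transition state and to about -105° at the end.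

With the shape in hand, we return to your question. The scale is gas-phase electronic energy, from the starting form. The path from the start crosses a barrier of 17.1 kcal/mol. The path started from one initial conformer. The same saddle point presents a barrier of 13.0 kcal/mol for the way back. The end lies 4.1 kcal/mol above the start. OrbMol v2 approximates ωB97M-V with def2-TZVPD.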